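`COC(=O)C[C:9](CC(=O)OC)([SiH3:2])[C:5]#[N:7]`

Start with what sits where. C9 carries four groups: the silyl group, the cyano group (C5 triple-bonded to N7) and two methylene arms. Each arm ends in a methyl ester, so each ester group stands one methylene away from C9.

The step as drawn: `COC(=O)C[C:9](CC(=O)OC)([SiH3:2])[C:5]#[N:7]>>COC(=O)C[C:9](CC(=O)OC)=[C:5]=[N:7][SiH3:2]`.

As drawn, from left to right, this step is a 1,3 shift of silicon from carbon to nitrogen in alpha-silyl nitriles.

Reading the drawing, Si2-N7 forms and Si2-C9 breaks. C9-C5 gains double-bond character, and the triple bond C5-N7 drops to a double bond.

Before any numbers, the forecaster's picture. The forecaster pictured silicon bridged between C9 and N7 at the saddle point. It expected silicon to tolerate that bridging far better than carbon would. The forecaster reasoned that the lone pair on N7 should be reachable only after the C5-N7 unit bends toward silicon. That bending was expected to make up much of the barrier.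

For the energy of the step, the forecaster argued that the new silicon-nitrogen bond should be somewhat stronger than the silicon-carbon bond it replaces. It expected the nitrile to be intrinsically more stable than the cumulated product. The forecaster reasoned that these two effects should roughly cancel, and it expected the product to end slightly above the reactant.

Now the climb itself.

Unless the sentence names something else, read every energy as electronic energy at ωB97M-V/def2-TZVP on geometries from B3LYP-D3(BJ)/def2-SVP in the gas phase and every barrier as measured from the reactant at its lowest located minimum.

The calculation gives a 51.5 kcal/mol barrier at ωB97M-V/def2-TZVP//B3LYP-D3(BJ)/def2-SVP in the gas phase, in electronic energy, above the reactant at its lowest located minimum.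

The blind forecast of 28.0 kcal/mol for the barrier in electronic energy above the reactant at its lowest located minimum at ωB97M-V/def2-TZVP//B3LYP-D3(BJ)/def2-SVP in the gas phase proved 23.5 kcal/mol too low.

How far does that number move with the level?

Level after level on the same structures (the saddle point and the minima on both sides, from B3LYP-D3(BJ)/def2-SVP), the barrier in electronic energy above the reactant at its lowest located minimum in the gas phase reads 52.0 kcal/mol at B3LYP-D3(BJ)/def2-SVP, 53.2 kcal/mol at M06-2X/6-31G(d), 50.3 kcal/mol at M06-2X/def2-TZVP, 48.0 kcal/mol at PBE0-D3(BJ)/def2-TZVP and 51.5 kcal/mol at ωB97M-V/def2-TZVP.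

Now each one against the level of the geometry: going from B3LYP-D3(BJ)/def2-SVP to M06-2X/6-31G(d)//B3LYP-D3(BJ)/def2-SVP, in electronic energy in the gas phase, raises the barrier, counted from the reactant at its lowest located minimum, by 1.2 kcal/mol.

Next, going from B3LYP-D3(BJ)/def2-SVP to M06-2X/def2-TZVP//B3LYP-D3(BJ)/def2-SVP, in electronic energy in the gas phase, lowers the barrier, counted from the reactant at its lowest located minimum, by 1.7 kcal/mol.

And finally, going from B3LYP-D3(BJ)/def2-SVP to PBE0-D3(BJ)/def2-TZVP//B3LYP-D3(BJ)/def2-SVP, in electronic energy in the gas phase, lowers the barrier, counted from the reactant at its lowest located minimum, by 4.0 kcal/mol.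

That leaves where the step leads.

The path shows a reaction energy of 5.5 kcal/mol at B3LYP-D3(BJ)/def2-SVP in the gas phase, in electronic energy, between the minima at the two ends of the path.

It also shows a reaction energy of 6.9 kcal/mol at ωB97M-V/def2-TZVP//B3LYP-D3(BJ)/def2-SVP in the gas phase, in electronic energy, between the minima at the two ends of the path.

The two species have a reaction energy of 8.5 kcal/mol at ωB97M-V/def2-TZVP//B3LYP-D3(BJ)/def2-SVP in the gas phase, in electronic energy, between the reactant and the product, each at its lowest located minimum.

The blind forecast of 3.0 kcal/mol for the reaction energy in electronic energy between the reactant and the product, each at its lowest located minimum at ωB97M-V/def2-TZVP//B3LYP-D3(BJ)/def2-SVP in the gas phase proved 5.5 kcal/mol too low.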